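Let me start from the drawing. `COC(OC)[C:1]#[N+:9][N-:2][C:8](C1CC1)=[O:5]>>COC(OC)[c:1]1[n:9][n:2][c:8](C2CC2)[o:5]1` On the left I have a chain of five atoms: C1, N9, N2, C8, O5. C1 carries the dimethoxymethyl group, a carbon with two methoxy groups on it. C8 carries the cyclopropyl group and the carbonyl oxygen O5. N9 has the formal positive charge and N2 the formal negative charge. C1-N9 is drawn as a triple bond, C8-O5 as a double bond. On the right, the same five atoms stand in a five-membered ring. So the two ends of the chain have to meet. C1-O5 forms. C8-O5 drops to a single bond. N2-C8 rises to a double bond. C1-N9 drops to a double bond.

The step drawn here, read from left to right, is a ring closure of an N-acyl nitrile imine to a 1,3,4-oxadiazole.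

What does this step cost? How much energy comes out of it? And how far do those two numbers differ from level to level while the structures stay put? I take the geometries from B3LYP-D3(BJ)/def2-SVP: the saddle point and the minima on both sides were optimised there. Every other level is a single point on those structures.

The energies start here. What follows is electronic energy at B3LYP-D3(BJ)/def2-SVP in the gas phase, with each barrier counted from the reactant at its lowest located minimum, wherever nothing else is named. The calculation finds an 8.5 kcal/mol barrier in electronic energy above the reactant at its lowest located minimum at B3LYP-D3(BJ)/def2-SVP in the gas phase for the step, with a -31.1 kcal/mol reaction energy in electronic energy between the reactant and the product, each at its lowest located minimum at B3LYP-D3(BJ)/def2-SVP in the gas phase alongside it.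

Now the other levels, one name at a time, beginning with M06-2X/6-31G(d). The step shows an 8.0 kcal/mol barrier in electronic energy above the reactant at its lowest located minimum at M06-2X/6-31G(d)//B3LYP-D3(BJ)/def2-SVP in the gas phase, along with a -41.4 kcal/mol reaction energy in electronic energy between the reactant and the product, each at its lowest located minimum at M06-2X/6-31G(d)//B3LYP-D3(BJ)/def2-SVP in the gas phase. Set against B3LYP-D3(BJ)/def2-SVP, M06-2X/6-31G(d)//B3LYP-D3(BJ)/def2-SVP moves the barrier, counted from the reactant at its lowest located minimum, by 0.5 kcal/mol: the two values count as about the same; both barriers are in electronic energy in the gas phase.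

Then the same name with another basis set: M06-2X/def2-TZVP. Here I read an 8.8 kcal/mol barrier in electronic energy above the reactant at its lowest located minimum at M06-2X/def2-TZVP//B3LYP-D3(BJ)/def2-SVP in the gas phase, and beside it a -37.8 kcal/mol reaction energy in electronic energy between the reactant and the product, each at its lowest located minimum at M06-2X/def2-TZVP//B3LYP-D3(BJ)/def2-SVP in the gas phase. Set against B3LYP-D3(BJ)/def2-SVP, M06-2X/def2-TZVP//B3LYP-D3(BJ)/def2-SVP moves the barrier, counted from the reactant at its lowest located minimum, by 0.3 kcal/mol: the two values count as about the same; both barriers are in electronic energy in the gas phase.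

The basis set stays and the functional changes: PBE0-D3(BJ)/def2-TZVP. This single point has a 7.4 kcal/mol barrier in electronic energy above the reactant at its lowest located minimum at PBE0-D3(BJ)/def2-TZVP//B3LYP-D3(BJ)/def2-SVP in the gas phase, paired with a -36.5 kcal/mol reaction energy in electronic energy between the reactant and the product, each at its lowest located minimum at PBE0-D3(BJ)/def2-TZVP//B3LYP-D3(BJ)/def2-SVP in the gas phase.

Another name again, with another basis set. I note a 6.9 kcal/mol barrier in electronic energy above the reactant at its lowest located minimum at ωB97X-D/6-311+G(d,p)//B3LYP-D3(BJ)/def2-SVP in the gas phase and a -37.2 kcal/mol reaction energy in electronic energy between the reactant and the product, each at its lowest located minimum at ωB97X-D/6-311+G(d,p)//B3LYP-D3(BJ)/def2-SVP in the gas phase. Set against B3LYP-D3(BJ)/def2-SVP, ωB97X-D/6-311+G(d,p)//B3LYP-D3(BJ)/def2-SVP lowers the barrier, counted from the reactant at its lowest located minimum, by 1.6 kcal/mol; both barriers are in electronic energy in the gas phase.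

One level remains on my list: ωB97X-D/def2-TZVP. There the step shows a 7.4 kcal/mol barrier in electronic energy above the reactant at its lowest located minimum at ωB97X-D/def2-TZVP//B3LYP-D3(BJ)/def2-SVP in the gas phase, with a -37.5 kcal/mol reaction energy in electronic energy between the reactant and the product, each at its lowest located minimum at ωB97X-D/def2-TZVP//B3LYP-D3(BJ)/def2-SVP in the gas phase.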